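`CC(C)C[C:7]([O:2][CH2:6][C:8]#[CH:4])=[CH2:9]`

An isobutyl group sits on C7 in the reaction as drawn, `CC(C)C[C:7]([O:2][CH2:6][C:8]#[CH:4])=[CH2:9]>>CC(C)C[C:7](=[O:2])[CH2:9][CH:4]=[C:8]=[CH2:6]`. The step drawn here, read from left to right, is a propargyl Claisen-type [3,3]-sigmatropic rearrangement to an allene. Among the reacting atoms, C7 alone carries a substituent other than hydrogen. The left side is an enol ether: C7 bears a double bond to the methylene end C9 and a single bond to O2. O2 carries a propargyl group, in which the methylene carbon C6 is joined to C8, and C8 is triply bonded to the terminal carbon C4, which bears one hydrogen. The right side is a ketone, with C7 doubly bonded to O2. C7 is joined through the methylene carbon C9 to an allene, in which C4, bearing one hydrogen, is joined to the central carbon C8, and C8 to the methylene end C6. New on the product side is the C9-C4 bond; gone is the O2-C6 bond. C7-O2 rises to a double bond, and C9-C7 drops to a single bond. C6-C8 rises to a double bond, and C8-C4 drops to a double bond. At the transition state, the reacting atoms C9, C7, O2, C6, C8 and C4 form a ring of six atoms. All energies are electronic energies in the gas phase; the geometries come from B3LYP-D3(BJ)/def2-SVP and stay the same at both levels; by reaction energy is meant the difference between the reactant and the product, each at its lowest located minimum. This step's reaction energy reads -22.1 kcal/mol at M06-2X/def2-TZVP and -24.8 kcal/mol at ωB97M-V/def2-TZVP: a shift of -2.7 kcal/mol. For this class (197 counted steps), shifts run from -3.8 kcal/mol to -2.7 kcal/mol in eight cases of ten, with a median of -3.1 kcal/mol; among those counted, this step lies at the upper end of that span. As to a further step of the class, the class's rule gives that step's reaction energy at ωB97M-V/def2-TZVP as the one at M06-2X/def2-TZVP less 3.1 kcal/mol, usually to within 0.7 kcal/mol, that span's farthest reach from its median; such a margin covers the move from one level to the other and says nothing of the error left at the second. Applied to this step, the rule turns -22.1 kcal/mol into -25.2 kcal/mol (less 3.1 kcal/mol), where ωB97M-V/def2-TZVP gives -24.8 kcal/mol, 0.4 kcal/mol away, inside the margin.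

How often such an estimate holds was counted on some computed cases of the class; for further cases it may hold less often.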